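What can be read off before anything moves? The drawing is `CC[N:7]=[N+:1]=[N-:4].c1coc([C:8]#[CH:5])n1>>CC[n:7]1[n:1][n:4][c:8](-c2ncco2)[cH:5]1`. As drawn, from left to right, this step is a 1,3-dipolar cycloaddition of an azide to an alkyne. On the azide, N7 carries the ethyl group, N1 stands in the middle of the chain and N4 is the bare end. On the alkyne, C8 carries the oxazole ring and C5 carries a hydrogen. N7-C5 forms and N4-C8 forms, so a ring of five atoms closes, with the ethyl group on N7 and the oxazole ring on C8.

What could be said about the energies from this alone? The forecaster reasoned that the oxazole ring should lower the alkyne's empty orbital and trim the barrier a little. It reasoned that this effect should be mild, and that both linear partners would have to bend to reach the transition geometry. The forecaster argued that the azide's dipolar character would also be disturbed, which should keep the reaction slow. The forecaster expected a strongly exothermic reaction, since two pi bonds would be traded for two single bonds and a triazole ring would be created.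

What terms does any number need? Energies are given in electronic energy at ωB97M-V/def2-TZVP//B3LYP-D3(BJ)/def2-SVP in the gas phase, unless something else is named, and a barrier is counted from the separated molecules. How high is the saddle point on that count? The calculation finds a barrier in electronic energy above the separated molecules at ωB97M-V/def2-TZVP//B3LYP-D3(BJ)/def2-SVP in the gas phase that comes to 18.2 kcal/mol. The blind forecast of 25.0 kcal/mol for the barrier in electronic energy above the separated molecules at ωB97M-V/def2-TZVP//B3LYP-D3(BJ)/def2-SVP in the gas phase was 6.8 kcal/mol too high.

Is a bare electronic figure enough? Zero-point energy is the vibrational energy that a molecule keeps even in its lowest state. With that term included, the step has a barrier in electronic energy with zero-point energy above the separated molecules at ωB97M-V/def2-TZVP//B3LYP-D3(BJ)/def2-SVP in the gas phase that comes to 18.7 kcal/mol. Enthalpy is the next question, and the step shows a barrier in enthalpy above the separated molecules at ωB97M-V/def2-TZVP//B3LYP-D3(BJ)/def2-SVP in the gas phase that comes to 18.5 kcal/mol. Free energy comes after that, and here the saddle point carries a barrier in free energy (harmonic, 1 atm) above the separated molecules at ωB97M-V/def2-TZVP//B3LYP-D3(BJ)/def2-SVP in the gas phase that comes to 29.9 kcal/mol. How much hangs on the low modes? Their other treatment leaves a barrier in free energy (low modes after Grimme, 1 atm) above the separated molecules at ωB97M-V/def2-TZVP//B3LYP-D3(BJ)/def2-SVP in the gas phase that comes to 31.3 kcal/mol. And what of the standard state? The other choice brings a barrier in free energy (harmonic, 1 M) above the separated molecules at ωB97M-V/def2-TZVP//B3LYP-D3(BJ)/def2-SVP in the gas phase that comes to 28.0 kcal/mol, and beside it stands a barrier in free energy (low modes after Grimme, 1 M) above the separated molecules at ωB97M-V/def2-TZVP//B3LYP-D3(BJ)/def2-SVP in the gas phase that comes to 29.4 kcal/mol.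

What happens if the geometries stay and the method changes? On the geometries optimised at B3LYP-D3(BJ)/def2-SVP, the saddle point's and those of the minima on both sides, the barrier in electronic energy above the separated molecules in the gas phase comes to 13.2 kcal/mol at B3LYP-D3(BJ)/def2-SVP, 18.4 kcal/mol at ωB97X-D/6-311+G(d,p), 16.6 kcal/mol at ωB97X-D/def2-SVP and 18.2 kcal/mol at ωB97M-V/def2-TZVP. Set against the starting value, in electronic energy in the gas phase, the change from B3LYP-D3(BJ)/def2-SVP to ωB97X-D/6-311+G(d,p)//B3LYP-D3(BJ)/def2-SVP raises the barrier, counted from the separated molecules, by 5.2 kcal/mol. Likewise, in electronic energy in the gas phase, the change from B3LYP-D3(BJ)/def2-SVP to ωB97X-D/def2-SVP//B3LYP-D3(BJ)/def2-SVP raises the barrier, counted from the separated molecules, by 3.4 kcal/mol.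

Where does the step lead? The calculation reports a -75.2 kcal/mol reaction energy in electronic energy between the minima at the two ends of the path at ωB97M-V/def2-TZVP//B3LYP-D3(BJ)/def2-SVP in the gas phase. The same path has a -72.0 kcal/mol reaction energy in electronic energy between the minima at the two ends of the path at B3LYP-D3(BJ)/def2-SVP in the gas phase. The two sides show a -79.4 kcal/mol reaction energy in electronic energy between the separate, relaxed molecules of the two sides at ωB97M-V/def2-TZVP//B3LYP-D3(BJ)/def2-SVP in the gas phase. The blind forecast of -60.0 kcal/mol for the reaction energy in electronic energy between the separate, relaxed molecules of the two sides at ωB97M-V/def2-TZVP//B3LYP-D3(BJ)/def2-SVP in the gas phase was 19.4 kcal/mol too high.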